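On sight of `C[N+:2](=[CH2:6])[CH2-:7].C[C:3](C1OCCO1)=[CH2:1]>>C[N:2]1[CH2:6][CH2:1][C@:3](C)(C2OCCO2)[CH2:7]1`, the forecaster thought of a very reactive dipole.

As drawn, from left to right, this step is a 1,3-dipolar cycloaddition of an azomethine ylide to an alkene.

Partner A is `[CH2:6]=[N+:2]([CH2-:7])C`, which bears N2, C6 and C7, and partner B is `[CH2:1]=[C:3](C)C1OCCO1`, which bears C1 and C3. Two bonds form, C6-C1 and C7-C3, and a ring of five atoms closes around N2. C6-N2 drops to a single bond, and so does C1-C3. C3 bears a methyl group and the five-membered acetal ring, while C1 is a bare methylene end.

What should happen at the saddle point? The forecaster reasoned that partner A, with only a methyl on nitrogen and nothing on either carbon end, would have a high-lying filled orbital. It reasoned that partner B, with no withdrawing group, would be only mildly polarized. The forecaster expected the filled orbital of partner A to meet the empty orbital of partner B in a moderate match, which would leave a clear barrier. The open methylene end C1 should be the natural site of contact. C3 should be harder to approach, with two substituents on it. The forecaster concluded that C6-C1 would be considerably more advanced than C7-C3. It thought the step so strongly exothermic that the transition state should lie early.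

How long are the two forming bonds at the saddle point? The optimised structure has C6-C1 measuring 2.50 Å at the transition state. The forecast of 2.22 Å for C6-C1 proved 0.28 Å too short. On the side of the substituted carbon, the same structure shows C7-C3 measuring 2.58 Å. The forecast of 2.50 Å for C7-C3 proved 0.08 Å too short, which counts as a hit. For scale, the far end of the path has C6-C1 measuring 1.54 Å at the product end of the path and C7-C3 measuring 1.57 Å.

By bond order is meant the Wiberg bond order in the IAO basis, by charge the IAO charge, at B3LYP-D3(BJ)/def2-SVP. With that measure, how much of each new bond exists at the saddle point? The calculation finds a C6-C1 bond order of 0.24 at the transition state and a C7-C3 bond order of 0.20. The bonds already present in the partners enter too, with a C6-N2 bond order of 1.35, an N2-C7 bond order of 1.35 and a C1-C3 bond order of 1.67. C6-C1 has covered 20% of the way to its product bond order, and C7-C3 has covered 18% of the way to its product bond order. At the transition state, C6-C1 and C7-C3 are about equally far along. The lead of C6-C1 is smaller than the forecaster expected. The two forming bonds have made 19% of their change in bond order on average at the transition state. The blind forecast that the transition state would be early holds: the saddle point is early.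

Has charge moved between the partners by then? Partner A has given up 0.14 e of charge at the transition state, and partner B has taken up 0.14 e of charge at the transition state.

Which pairing of frontier orbitals lies closer? The gap from the HOMO of partner B to the LUMO of partner A at B3LYP-D3(BJ)/def2-SVP, 6.9 eV, is larger than the gap from the HOMO of partner A to the LUMO of partner B at B3LYP-D3(BJ)/def2-SVP, 4.5 eV.

What does it cost to bring the two partners into this geometry? Unless the sentence names something else, read every energy as electronic energy at ωB97X-D/def2-TZVP on geometries from B3LYP-D3(BJ)/def2-SVP in the gas phase and every barrier as measured from the complex of the two partners. This step's numbers are for its endo transition state, which lies above the exo one. Each partner pays for its own deformation, and the electronic distortion energy of partner B at B3LYP-D3(BJ)/def2-SVP in the gas phase, 6.3 kcal/mol, is larger than that of partner A, 4.0 kcal/mol. Against that cost stands an electronic interaction energy of -14.7 kcal/mol between the two distorted partners at the transition state at B3LYP-D3(BJ)/def2-SVP in the gas phase.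

Where does the path end? Beyond the saddle point comes the ring, with a reaction energy of -65.9 kcal/mol in electronic energy between the minima at the two ends of the path at ωB97X-D/def2-TZVP//B3LYP-D3(BJ)/def2-SVP in the gas phase.

How high is the climb to the saddle point? On the geometries optimised at B3LYP-D3(BJ)/def2-SVP, the saddle point's and those of the minima on both sides, the barrier in electronic energy above the complex of the two partners in the gas phase comes to 1.5 kcal/mol at B3LYP-D3(BJ)/def2-SVP, 3.1 kcal/mol at B3LYP-D3(BJ)/def2-TZVP, 3.7 kcal/mol at M06-2X/def2-TZVP, 1.8 kcal/mol at PBE0-D3(BJ)/def2-TZVP and 4.4 kcal/mol at ωB97X-D/def2-TZVP. The blind forecast of 14.0 kcal/mol for the barrier in electronic energy above the complex of the two partners at ωB97X-D/def2-TZVP//B3LYP-D3(BJ)/def2-SVP in the gas phase proved 9.6 kcal/mol too high.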